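In `CCC(=O)[N-:9][N+:6](C)=[CH2:4]` the reacting atoms are the methylene carbon C4, the positively charged N6 and the negatively charged N9. N6 carries a methyl group, and N9 is bonded to the carbonyl carbon of a propanoyl group. The other molecule, `Cl[C:8]#[CH:7]`, is an alkyne with a chlorine atom on C8 and a hydrogen atom on C7.

Which bonds have to change to reach `CCC(=O)[N:9]1[N:6](C)[CH2:4][C:8](Cl)=[CH:7]1`? C4-C8 forms and N9-C7 forms, so a five-membered ring closes in the product. C4-N6 drops to a single bond. C8-C7, drawn as a triple bond in the alkyne, is the ring's double bond in the product, with the chlorine atom still on C8. Both formal charges are gone.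

Where do the geometries come from? The saddle point and the minima on both sides of it were optimised at B3LYP-D3(BJ)/def2-SVP in the gas phase. Every other level named below is a single point on those structures.

How high is the barrier, and how much does the number depend on the level that is asked? A convention is needed before any energy is named: energies are given in electronic energy at B3LYP-D3(BJ)/def2-SVP in the gas phase, unless something else is named, and a barrier is counted from the separated molecules.

On its own geometries, the optimisation level yields a barrier of 8.1 kcal/mol in electronic energy above the separated molecules at B3LYP-D3(BJ)/def2-SVP in the gas phase. The single points then return a barrier of 11.4 kcal/mol in electronic energy above the separated molecules at M06-2X/6-311+G(d,p)//B3LYP-D3(BJ)/def2-SVP in the gas phase. With the other basis set comes a barrier of 13.6 kcal/mol in electronic energy above the separated molecules at M06-2X/def2-TZVP//B3LYP-D3(BJ)/def2-SVP in the gas phase. The remaining level has a barrier of 12.8 kcal/mol in electronic energy above the separated molecules at ωB97M-V/def2-TZVP//B3LYP-D3(BJ)/def2-SVP in the gas phase.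

What does each level say of the energy of the whole step? The optimisation level finds a reaction energy in electronic energy between the separate, relaxed molecules of the two sides at B3LYP-D3(BJ)/def2-SVP in the gas phase that comes to -69.3 kcal/mol. The single points give a reaction energy in electronic energy between the separate, relaxed molecules of the two sides at M06-2X/6-311+G(d,p)//B3LYP-D3(BJ)/def2-SVP in the gas phase that comes to -68.1 kcal/mol. Next stands a reaction energy in electronic energy between the separate, relaxed molecules of the two sides at M06-2X/def2-TZVP//B3LYP-D3(BJ)/def2-SVP in the gas phase that comes to -65.2 kcal/mol. The list closes with a reaction energy in electronic energy between the separate, relaxed molecules of the two sides at ωB97M-V/def2-TZVP//B3LYP-D3(BJ)/def2-SVP in the gas phase that comes to -68.5 kcal/mol.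

How large is each shift of the barrier against the geometry's own level? Going from B3LYP-D3(BJ)/def2-SVP to M06-2X/6-311+G(d,p)//B3LYP-D3(BJ)/def2-SVP, in electronic energy in the gas phase, raises the barrier, counted from the separated molecules, by 3.3 kcal/mol. Going from B3LYP-D3(BJ)/def2-SVP to M06-2X/def2-TZVP//B3LYP-D3(BJ)/def2-SVP, in electronic energy in the gas phase, raises the barrier, counted from the separated molecules, by 5.5 kcal/mol. Going from B3LYP-D3(BJ)/def2-SVP to ωB97M-V/def2-TZVP//B3LYP-D3(BJ)/def2-SVP, in electronic energy in the gas phase, raises the barrier, counted from the separated molecules, by 4.8 kcal/mol.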